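Which bonds have to be made and broken when `F[C:7]F.COC[C:6](C(=O)OC)=[CH2:1]>>COC[C@@:6]1(C(=O)OC)[C:7](F)(F)[CH2:1]1` goes from left to right, and what sits at C1, C6 and C7?

As drawn, from left to right, this step is an addition of a singlet carbene to an alkene (cyclopropanation).

Two bonds have to be made, C7-C1 and C7-C6, and both end on the same carbon, C7. No bond has to be broken outright: C1-C6 drops to a single bond. The molecule on the left is difluorocarbene, a neutral species in which C7 carries two fluorine atoms and has no other neighbour. The molecule on the right is an alkene with its double bond between C1 and C6. C1 is a methylene end with two hydrogens and no other group. C6 carries two groups: a methyl ester group, joined through its carbonyl carbon, and a methoxymethyl group, joined through its methylene carbon. The product side holds one molecule, a cyclopropane whose three ring atoms are C1, C6 and C7, with both fluorine atoms on C7. C6 is a stereocentre, with four different neighbours: C1, C7, the carbonyl carbon and the methylene carbon of the methoxymethyl group. The product is drawn as one of its two mirror-image forms.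

A reaction energy is the difference between the separate, relaxed molecules of the two sides; the energies are electronic, in the gas phase; one set of geometries, optimised at B3LYP-D3(BJ)/def2-SVP, serves both levels. This step's reaction energy reads -49.7 kcal/mol at B3LYP/def2-SVP and -54.6 kcal/mol at B3LYP-D3(BJ)/def2-SVP, a shift of -4.9 kcal/mol. Within the class, over 153 counted steps, shifts run from -7.0 kcal/mol to -3.4 kcal/mol in eight cases of ten, with a median of -4.2 kcal/mol; this step, one of those counted, lies inside that span. Given a further step of the class, take 4.2 kcal/mol off the value at B3LYP/def2-SVP, and the result estimates that step's reaction energy at B3LYP-D3(BJ)/def2-SVP, give or take 2.8 kcal/mol, that span's farthest reach from its median; the margin tells how well the one level can stand in for the other in this class, not how accurate either is; in this class the margin exceeds half of the median shift (2.8 kcal/mol against 4.2 kcal/mol): eight of ten counted steps shift the same way, by anything from -7.0 kcal/mol to -3.4 kcal/mol, so the rule gives the direction rather than the size. Worked on this step, -49.7 kcal/mol less 4.2 kcal/mol makes -53.9 kcal/mol, against -54.6 kcal/mol at B3LYP-D3(BJ)/def2-SVP, 0.7 kcal/mol away, inside the margin; if the 4.2 kcal/mol is left out, the gap comes to 4.9 kcal/mol.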